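`FC(F)(F)c1ccc([N:6]=[N+:2]=[N-:3])cc1.CO[C:4]#[C:5]C`

Groups at the reacting atoms, straight from the drawing. N6 of the azide carries an aryl ring, a benzene ring with a trifluoromethyl group para to N6. N2 is the central nitrogen, formally positive. N3 is the terminal nitrogen, formally negative, with no substituent at all. On the alkyne, C4 carries a methoxy group through its oxygen and C5 carries a methyl group, and these two carbons share the triple bond. With labels, the whole reaction is `FC(F)(F)c1ccc([N:6]=[N+:2]=[N-:3])cc1.CO[C:4]#[C:5]C>>CO[c:4]1[n:3][n:2][n:6](-c2ccc(C(F)(F)F)cc2)[c:5]1C`. The step drawn here, read from left to right, is a 1,3-dipolar cycloaddition of an azide to an alkyne.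

Two bonds form between the partners: N6-C5 and N3-C4. Mind the pairing: the nitrogen with the aryl ring goes onto the carbon with the methyl group, and the bare terminal nitrogen goes onto the carbon with the methoxy group. No bond is drawn as breaking, and neither partner loses an atom. C5-C4 starts as the triple bond of the alkyne and N2-N3 starts as a double bond of the azide; in the product each is an edge of the new ring. That ring is five-membered, made of three adjacent nitrogens and two carbons, and the drawing shows it with no formal charges. N6 now bears the aryl ring as a ring substituent, C4 the methoxy group and C5 the methyl group.

Gas phase, electronic energies, barriers from the complex of the two partners; the geometries come from B3LYP-D3(BJ)/def2-SVP. The barrier of this step: 30.8 kcal/mol at M06-2X/def2-TZVP; 28.0 kcal/mol at ωB97M-V/def2-TZVP; the move, -2.8 kcal/mol. That move has a median of -2.3 kcal/mol in its class (34 steps computed alike) and runs from -2.7 kcal/mol to -1.9 kcal/mol in eight of ten: this step lies under the lower end of that span. The barrier at ωB97M-V/def2-TZVP of a next step computed alike is estimated by its barrier at M06-2X/def2-TZVP with the class's median added, give or take 0.4 kcal/mol: the sum lay that near in eight of ten or more of the steps counted. Left as it stands, this step's 30.8 kcal/mol at M06-2X/def2-TZVP lies 2.8 kcal/mol from its barrier at ωB97M-V/def2-TZVP; with the median added the sum reads 28.5 kcal/mol and misses by 0.5 kcal/mol: outside the allowance. The 34 steps counted include this step.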